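I need the bonds of `CC[NH+:1](CC)[BH3-:3].O=[C:9]=[O:8]>>CC[N:1](CC)[BH2:3].O=[CH:9][OH:8]`: H1-O8 and H3-C9 form, H1-N1 and B3-H3 break. That is four bonds to track. As drawn, from left to right, this step is a transfer of two hydrogens from an amine borane to carbon dioxide.

I read the left side now. N1 carries two ethyl groups, H1 and B3, with a formal plus charge. B3 carries H3 and two further hydrogens, with a formal minus charge. On the right both charges are gone. N1 and B3 are joined on both sides of the arrow. H1 ends up on O8. H3 ends up on C9. C9-O8 drops to a single bond, and the other oxygen stays doubly bonded to C9.

I fix the geometry next. The saddle point and the minima on both sides were optimised at B3LYP-D3(BJ)/def2-SVP in gas phase, and every other level is a single point on those geometries. Two things are open. How high does this saddle point stand? What does a change of level do to that number? I take the change of level up front, then the barriers. What follows is electronic energy at B3LYP-D3(BJ)/def2-SVP in the gas phase wherever nothing else is named, with each barrier counted from the separated molecules.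

I hold the geometries fixed and swap the basis set. In electronic energy in the gas phase, the change from B3LYP-D3(BJ)/def2-SVP to B3LYP-D3(BJ)/6-31G(d)//B3LYP-D3(BJ)/def2-SVP raises the barrier, counted from the separated molecules, by 2.7 kcal/mol. Next I swap the functional and the basis set at once. In electronic energy in the gas phase, the change from B3LYP-D3(BJ)/def2-SVP to ωB97M-V/def2-TZVP//B3LYP-D3(BJ)/def2-SVP raises the barrier, counted from the separated molecules, by 7.5 kcal/mol. I note both shifts and move on.

Now the barriers, in that same order, with the geometry's own level at the head. With the saddle point and the minima on both sides kept as optimised at B3LYP-D3(BJ)/def2-SVP, the barrier in electronic energy above the separated molecules in the gas phase comes to 16.2 kcal/mol at B3LYP-D3(BJ)/def2-SVP, 18.9 kcal/mol at B3LYP-D3(BJ)/6-31G(d) and 23.7 kcal/mol at ωB97M-V/def2-TZVP.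

One question remains: the balance between the two sides of the arrow. I set the separate molecules on the left against those on the right. The calculation gives a reaction energy in electronic energy between the separate, relaxed molecules of the two sides at B3LYP-D3(BJ)/def2-SVP in the gas phase that comes to 0.4 kcal/mol. With the basis set swapped, I write down a reaction energy in electronic energy between the separate, relaxed molecules of the two sides at B3LYP-D3(BJ)/6-31G(d)//B3LYP-D3(BJ)/def2-SVP in the gas phase that comes to 1.4 kcal/mol. With functional and basis set swapped, I write down a reaction energy in electronic energy between the separate, relaxed molecules of the two sides at ωB97M-V/def2-TZVP//B3LYP-D3(BJ)/def2-SVP in the gas phase that comes to 1.3 kcal/mol.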